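Two reactions to read: the 2-fluorophenyl member, `C[N+:8](C)([C@@H:9](c1ccccc1F)[CH:4]=[CH2:6])[O-:7]>>C[N:8](C)[O:7][CH2:6]/[CH:4]=[CH:9]/c1ccccc1F`, and the dimethoxymethyl member, `COC(OC)[C@H:9]([CH:4]=[CH2:6])[N+:8](C)(C)[O-:7]>>COC(OC)/[CH:9]=[CH:4]/[CH2:6][O:7][N:8](C)C`.

The pair shown is made of two reactions of a single class: each time, from left to right as drawn, a [2,3]-Meisenheimer rearrangement of an allylic amine oxide.

One group is exchanged between the two structures: where the 2-fluorophenyl member has its fluorinated ring on C9, the dimethoxymethyl member has a carbon bearing two methoxy groups. Each left-hand side is an amine oxide: N8 has a formal positive charge and carries two methyl groups, C9 and O7, and O7 has a formal negative charge. C9 also carries C4, which is double-bonded to the end methylene carbon C6. Each right-hand side is one neutral molecule, with the dimethylamino nitrogen N8 on O7, O7 on the methylene carbon C6, and C6 on C4. In both reactions the right-hand side has the new bond C6-O7, and C9-N8 is lost. C6-C4 drops to a single bond, and C4-C9 rises to a double bond, drawn trans. The changed group stands on C9 on both sides, directly on an atom whose bonds change: on the left, C9 also holds N8; on the right, C9 is an alkene carbon, with C6 two bonds away and O7 three. The fluorine sits one atom further off, on the ring carbon next to the one joined to C9, and the two methoxy oxygens sit on the carbon joined to C9.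

Either member's reaction energy is a difference between the reactant and the product, each at its lowest located minimum: right-hand side less left-hand side; what is compared throughout is the electronic reaction energy at B3LYP-D3(BJ)/def2-SVP; which member has the lower, that is the more negative, reaction energy is said only for differences above 1.0 kcal/mol; reactants and products keep their gas-phase structures, and the solvent model is applied to these in a single-point calculation.

Taken in the gas phase, the reaction energy is -17.6 kcal/mol in the 2-fluorophenyl member's case and -14.2 kcal/mol in the dimethoxymethyl member's; the difference comes to 3.4 kcal/mol, and the lower value belongs to the 2-fluorophenyl member.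

The 2-fluorophenyl member's reaction energy in a conductor-like polarizable continuum model of toluene amounts to -14.8 kcal/mol, the dimethoxymethyl member's to -11.2 kcal/mol: the 2-fluorophenyl member is lower in reaction energy by 3.6 kcal/mol.

The difference, the dimethoxymethyl member's reaction energy less the 2-fluorophenyl member's, is what a formal exchange would cost or give: the dimethoxymethyl member's reaction forwards together with the 2-fluorophenyl member's backwards.

On going from the gas phase to the conductor-like model of toluene the reaction energy of the 2-fluorophenyl member shifts by +2.8 kcal/mol, the one of the dimethoxymethyl member by +3.0 kcal/mol; that takes the difference from +3.4 kcal/mol to +3.6 kcal/mol: a change of 0.2 kcal/mol.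

From 81 reactions of this class 128 pairs were formed and counted: a pair's difference changes by a median of 0.4 kcal/mol, against 3.6 kcal/mol for a reaction energy alone, both as sizes; in eight pairs out of ten the change is 0.7 kcal/mol or less; a lower member is named in the gas phase in 81 pairs; in the conductor-like model of toluene that member stays lower in 77, gives way in none, and the call is too close in 4; this pair is one of the pairs counted for the class.

Given a further pair from this class, carry the difference in the gas phase over unchanged; eight times out of ten the difference in the conductor-like model of toluene lies within 0.7 kcal/mol of that; of the 81 ranked pairs the ranking survives in 77; for a single reaction energy the median shift is 3.6 kcal/mol: at least twice a difference's 0.4 kcal/mol; the counts compare one setting with the other and give no verdict on the continuum model.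

Carried over unchanged, this pair's difference would be off by 0.2 kcal/mol, within the 0.7 kcal/mol allowed; the ranking is the same both times: the 2-fluorophenyl member lies lower in the gas phase and in the conductor-like model of toluene.

How often such an estimate holds was counted on some computed cases of the class; for further cases it may hold less often.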